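In `C[O:2][C:1](=[O:7])/[C:8](C)=[C:3](\C)N>>C[O:2][C:3](C)(N)[C:8](C)=[C:1]=[O:7]`, C3-O2 has to be made and C1-O2 has to be broken. A carbon-oxygen bond forms, a carbon-oxygen bond breaks, a carbon-carbon single bond becomes a double bond and a carbon-carbon double bond becomes a single bond: this pattern the step shares with the other members of its class, steps that start from one molecule, all from two public data sets, all recomputed alike. The sorting looks at the changing bonds and at which of them share an atom, at nothing beyond in the molecule; the members hold up to 10 non-hydrogen atoms. The reactant is an enamino ester. C1 is the ester carbon: it holds O7 by a double bond, O2 by a single bond and C8 by a single bond. O2 carries a methyl group. C8 bears a methyl group beside C1, and its double bond runs to C3. C3 bears a methyl group and an amino group. As drawn, C1 and the methyl group on C3 stand on the same side of that double bond, with the amino group on the opposite side. In the step O2 leaves C1 and attaches to C3, taking its methyl group along. C8-C3 drops to a single bond, and C1-C8 rises to a double bond. At the saddle point four of the five labelled atoms form a ring, and the other labelled atom lies outside it. The product is a ketene: C1 now bears two double bonds, to C8 and to O7, and C3 is a saturated carbon bearing the methoxy group, the amino group, its methyl group and C8. The geometries come from B3LYP-D3(BJ)/def2-SVP; the barriers, electronic energies in the gas phase, count from the minimum at the reactant end of the path. Between B3LYP/def2-SVP and B3LYP-D3(BJ)/def2-SVP this step's barrier moves by -0.6 kcal/mol: from 49.1 kcal/mol to 48.5 kcal/mol. Over 302 steps of the class, computed alike, that change has a median of -0.4 kcal/mol; its middle eight tenths run from -1.1 kcal/mol to +0.2 kcal/mol: this step lies inside that span. In the median the class hardly moves, by -0.4 kcal/mol: what matters is the allowance; take the barrier at B3LYP/def2-SVP of a next step computed alike and add the median of its class; the barrier at B3LYP-D3(BJ)/def2-SVP should lie within 0.7 kcal/mol of that: eight of ten or more of the counted steps lay inside. With nothing added this step's barriers at B3LYP/def2-SVP and at B3LYP-D3(BJ)/def2-SVP lie 0.6 kcal/mol apart; once the median is added the distance is 0.2 kcal/mol (the sum: 48.7 kcal/mol): within the allowance. This step is one of the 302 steps counted.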